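`COC[N:3]=[N+:1]=[N-:6].FC(F)(F)C[C:2]#[CH:7]>>COC[n:3]1[n:1][n:6][c:2](CC(F)(F)F)[cH:7]1`

`COC[N:3]=[N+:1]=[N-:6].COCC[C:2]#[CH:7]>>COCC[c:2]1[n:6][n:1][n:3](COC)[cH:7]1`

One class holds both reactions shown: taken from left to right as drawn, either one is a 1,3-dipolar cycloaddition of an azide to an alkyne.

Both the trifluoromethyl member and the methoxymethyl member start from the same azide, a chain of three nitrogen atoms N3, N1 and N6 with a methoxymethyl group on N3, a positive formal charge on N1 and a negative one on N6. The second molecule on each left-hand side is a terminal alkyne: C7 carries a hydrogen atom, and C2 carries a methylene group. Each right-hand side is a single molecule with a five-membered triazole ring and no formal charges. In both reactions two new bonds stand on the right-hand side, N3-C7 and N6-C2, and they close the ring of N3, N1, N6, C2 and C7. No bond is broken: the triple bond C7-C2 is gone, with a ring bond between the same two carbon atoms in its place, and N1-N6 is a ring bond too. The changed group sits on the methylene group on C2: a trifluoromethyl group in the trifluoromethyl member, a methoxymethyl group in the methoxymethyl member. On both sides of each reaction, that methylene carbon stands between the changed group and C2, and the changed group holds no atom whose bonds change.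

Lower means further towards the negative; at 1.0 kcal/mol or less apart, two reaction energies are too close to call; neither kind of energy has structures of its own: structures and harmonic frequencies are those of B3LYP-D3(BJ)/def2-SVP; what is compared throughout is the reaction energy at B3LYP-D3(BJ)/def2-SVP in the gas phase; both reaction energies are defined alike: the difference between the separate, relaxed molecules of the two sides, with the left-hand side subtracted; each free energy is that of ideal gases at 1 atm and 298.15 K; a product that is one molecule has less free motion than the two reactants had, and only the free energy counts that loss of entropy. Taken in electronic energy, the reaction energy is -77.1 kcal/mol in the trifluoromethyl member's case and -76.0 kcal/mol in the methoxymethyl member's: the trifluoromethyl member is lower in reaction energy by 1.1 kcal/mol. The trifluoromethyl member has a reaction energy of -59.0 kcal/mol in free energy, the methoxymethyl member one of -58.1 kcal/mol, 0.9 kcal/mol from each other: no lower member is named. The methoxymethyl member's reaction energy less the trifluoromethyl member's equals the energy of an exchange on paper, in which the methoxymethyl member's reaction runs forwards and the trifluoromethyl member's backwards. The shifts from electronic energy to free energy are +18.1 kcal/mol (the trifluoromethyl member) and +17.9 kcal/mol (the methoxymethyl member); the difference reads +1.1 kcal/mol in electronic energy and +0.9 kcal/mol in free energy and so changes by 0.2 kcal/mol. For 420 pairs from 327 reactions of the class, the median shift of a reaction energy is 18.2 kcal/mol in size, the median change of a difference 0.4 kcal/mol; eight in ten differences change by 0.8 kcal/mol or less; a lower member is named in electronic energy in 264 pairs; in free energy that member stays lower in 225, gives way in none, and the call is too close in 39; that count includes this pair. On a further pair from this class, the difference in electronic energy is kept as the estimate in free energy, with 0.8 kcal/mol either way covering eight cases out of ten; the lower member stays the lower in 225 of 264 pairs that can be ranked; for a single reaction energy the median shift is 18.2 kcal/mol, two times the difference's 0.4 kcal/mol or more; the counts compare one setting with the other and give no verdict on the harmonic treatment. Held against that rule, this pair's difference changes by 0.2 kcal/mol, within the rule's 0.8 kcal/mol; the trifluoromethyl member lies lower in electronic energy, while in free energy no lower member can be named.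

How often such an estimate holds was counted on some computed cases of the class; for further cases it may hold less often.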